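In the drawing `C1O[C@H:1]2C[C@H:2]2[O:6]1>>C1O[CH2:1]C[C-:2]=[O+:6]1`, the reacting carbons C1 and C2 are bonded to each other, each bears one hydrogen and one ring oxygen, and a methylene group bridges them. This step is classed by the bonds that change in it: a carbon-hydrogen bond forms, a carbon-carbon bond breaks, a carbon-hydrogen bond breaks and a carbon-oxygen single bond becomes a double bond; the other members are steps that start from one molecule, taken from two public data sets and computed anew, that share this pattern. Membership goes by the changing bonds and by which of them share an atom, not by what else the molecule bears; the largest member has 10 non-hydrogen atoms.

The reactant is a bicycle of two rings that share the C1-C2 bond: a three-membered ring of C1, C2 and the bridging methylene carbon, and a five-membered ring in which the two oxygens on C1 and C2 are joined by a second methylene group. The hydrogen on C2 is H2, and the oxygen on C2 is O6. H2 changes partners in this step: the C2-H2 bond breaks and the C1-H2 bond forms. The C1-C2 bond breaks as well, and O6-C2 rises to a double bond. At the saddle point, C1, C2 and H2 form a three-membered ring of reacting atoms, and O6 lies outside it. The product has a single six-membered ring, in which the bridging methylene carbon stands between C1 and C2. C1 now bears two hydrogens, C2 bears no hydrogen and a formal negative charge, and O6 bears a formal positive charge.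

In this class one molecule passes through the saddle point; level, geometries and harmonic frequencies: B3LYP-D3(BJ)/def2-SVP, gas phase; both barriers count from the minimum at the reactant end of the path. Zero-point energy is what a molecule's vibrations keep at absolute zero; a barrier takes in its change from starting point to saddle point. This step has an electronic barrier of 59.0 kcal/mol; with zero-point energy it stands at 56.1 kcal/mol: a correction of -2.9 kcal/mol. -4.3 kcal/mol is the median correction over 199 of the class's steps, and -5.3 kcal/mol to -3.2 kcal/mol holds four in five of them; the step told here lies over that range. On a further step of the class take 4.3 kcal/mol off the electronic barrier and keep a margin of 1.1 kcal/mol: that held in at least four of five counted steps. Applied here the rule yields 54.7 kcal/mol, the calculation 56.1 kcal/mol; that leaves 1.4 kcal/mol, which is outside the margin.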